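The groups next to the metal are the first thing to read from this step, in which a copper complex meets an aryl iodide: `O=c1sc2c(nc(-c3ccccc3)n[c:4]2[I:1])n1-c1ccccc1.[Cu:3]<-1([N:6]2C(CCC2)=[O:2])<-[NH](C)CC[NH:5]1C>>[Cu:3]<-1([N:6]2CCCC2=[O:2])([c:4]2nc(nc3n(-c4ccccc4)c(sc32)=O)-c2ccccc2)([I:1])<-[NH](C)CC[NH:5]1C`. At the start Cu3 bears dimethylethylenediamine and a deprotonated pyrrolidinone. On the partner, I1 sits on C4 of a diazine ring fused to a thiazolone, and each of these rings carries a phenyl group. H5 sits on an amine nitrogen of the diamine, and O2 is the carbonyl oxygen of the pyrrolidinone ring. The step is an oxidative addition of an aryl halide to a neutral copper complex. By the drawing, Cu3-C4 and Cu3-I1 form, and C4-I1 breaks. OrbMol v2 (a neural network potential) yielded energies and structures. At the start the two drawn molecules make up a single complex. The aryl halide is not yet bound to Cu3 at the start, and its approach is part of the climb.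

The forecaster was given the drawing, the kind of step, the method and a note on the starting form, and no number. The forecaster judged the metal electron-rich, with the anionic amide nitrogen N6 and the amine donors of the chelating diamine pushing density into Cu3 and letting it reach into the carbon-iodine antibonding orbital. It reasoned, however, that copper holds its d electrons tightly and that the product is a strained species, which made an easy step unlikely. It expected the electron-poor diazine ring and the fused thiazolone with its carbonyl group to lower the acceptor orbital of C4-I1 and to stabilise the charge flowing to the arene and iodine at the transition state. It therefore placed the barrier below that of a plain iodobenzene, then added a little for a stabilising contact of the amine hydrogen in the starting minimum, which it judged partly lost. It reasoned that strong new bonds to the metal, set against the loss of a weak carbon-iodine bond and the price of a crowded metal centre, left the product slightly uphill. For the saddle point it expected a three-centred arrangement, fairly late for carbon-metal contact.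

OrbMol v2 aims to copy ωB97M-V/def2-TZVPD, and a small network taught at this level on similar steps corrected the electronic energies. The complex was taken as a singlet at all three points, and the electronic energies hold no zero-point energy. The measure is gas-phase electronic energy, from the starting minimum. The calculation gave a climb of 7.7 kcal/mol to the saddle point. The barrier starts from a single arrangement and conformer of the partners, and a lower one may exist. The guess of 21.0 kcal/mol for the barrier came out 13.3 kcal/mol too high. From the second minimum the path has a barrier that comes to 3.9 kcal/mol for the way back. Counted from the start, the final form is 3.8 kcal/mol higher. On the end minus the start the forecaster gave 3.0 kcal/mol, which is 0.8 kcal/mol too low.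

The geometry follows the iodine as it moves from carbon to copper. C4-I1 runs from 2.09 Å in the first minimum to 2.32 Å at the transition state and to 2.87 Å in the second minimum. For C4-I1 at the saddle point the forecast stood at 2.35 Å, 0.03 Å too long. Cu3-C4 moves from 2.09 Å at the saddle to 1.91 Å in the second minimum. The guess of 2.00 Å for Cu3-C4 in the transition structure was 0.09 Å too short. Cu3-I1 passes from 2.60 Å in the transition state to 2.50 Å in the second minimum. Cu3-N6 moves from 1.98 Å in the transition structure to 1.96 Å in the second minimum. The angle C4-Cu3-I1 is 58° in the transition state and 80° in the second minimum, and the angle N6-Cu3-C4 is 99° at the transition state and 88° in the second minimum. The distance H5···O2 is 2.0 Å in the first minimum, 1.7 Å in the transition state and 1.7 Å in the second minimum. The guess that the amine hydrogen's contact would be partly lost did not hold for H5···O2, which tightens on the climb. Copper holds one nitrogen of the chelating ligand only loosely at the end of this step.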